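`CC(C)(C)[C@@H:7]1[O:4][C:1](=O)[C:9]1(C)C>>CC(C)(C)[CH:7]=[C:9](C)C.O=[C:1]=[O:4]`

`C[C:9]1(C)[C:1](=O)[O:4][C@@H:7]1c1ccncc1>>C[C:9](C)=[CH:7]c1ccncc1.O=[C:1]=[O:4]`

The two reactions drawn here belong to one class: read from left to right, each is a loss of carbon dioxide from a beta-lactone ([2+2] cycloreversion to an alkene).

The one change between the two structures is the group on C7: a tert-butyl group in the tert-butyl member, a 4-pyridyl group in the 4-pyridyl member, attached through the ring carbon para to the pyridine nitrogen. Everything else is shared. Each reactant is a beta-lactone, a four-membered ring of three carbons and one oxygen. Going round the ring: C1 is the carbonyl carbon and is bonded to the ring oxygen O4; O4 is bonded to C7, C7 to C9, and C9 back to C1. C9 carries two methyl groups; C7 carries one hydrogen and the changed group. Two bonds break in both reactions, C9-C1 and C7-O4. C9-C7 rises to a double bond, and O4-C1 rises to a double bond. The changed group therefore sits directly on a reacting atom, one that loses a bond to oxygen. Each reaction gives two products: carbon dioxide, built from C1, O4 and the carbonyl oxygen, and an alkene that keeps the two methyl groups on C9 and the hydrogen and the changed group on C7.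

All barriers here are electronic energies in the gas phase; two barriers that lie 1.0 kcal/mol or less apart count as too close to call; the energies at both levels rest on the geometries optimised at B3LYP-D3(BJ)/def2-SVP; either member's barrier starts from the reactant at its lowest located minimum.

At M06-2X/def2-TZVP the calculation gives 41.3 kcal/mol for the tert-butyl member and 46.3 kcal/mol for the 4-pyridyl member: the tert-butyl member has the lower barrier, by 5.0 kcal/mol.

At ωB97M-V/def2-TZVP one finds a barrier of 40.8 kcal/mol for the tert-butyl member and of 45.7 kcal/mol for the 4-pyridyl member, a gap of 4.9 kcal/mol with the tert-butyl member as the lower.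

Going from M06-2X/def2-TZVP to ωB97M-V/def2-TZVP, the barrier of the tert-butyl member moves by -0.5 kcal/mol, that of the 4-pyridyl member by -0.6 kcal/mol: the gap (the 4-pyridyl member's barrier less the tert-butyl member's) goes from +5.0 kcal/mol to +4.9 kcal/mol and so moves by 0.1 kcal/mol.

Across 196 counted pairs of 106 reactions in this class, by size, the median move is 0.6 kcal/mol for a barrier and 0.3 kcal/mol for a gap, and eight gaps of ten move by 0.5 kcal/mol or less; where the gap is called at M06-2X/def2-TZVP, in 145 pairs, the order holds at ωB97M-V/def2-TZVP in 139, turns in none and is too close to call in 6; this pair is among those counted.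

When a further pair of the class is taken up, the estimate of the gap at ωB97M-V/def2-TZVP is the gap at M06-2X/def2-TZVP, to within 0.5 kcal/mol in eight cases of ten; against a gap's 0.3 kcal/mol, a barrier's own median move is 0.6 kcal/mol: twice as much or more; the 0.5 kcal/mol comes from the spread of the gaps' moves and says nothing of the error of either level.

This pair's own move of the gap, 0.1 kcal/mol, lies within the 0.5 kcal/mol that covers eight cases of ten; and the order stands: the lower barrier is the tert-butyl member's at M06-2X/def2-TZVP and at ωB97M-V/def2-TZVP.

How often such an estimate holds was counted on some computed cases of the class; for further cases it may hold less often.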